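Look at the drawn molecules before you think about energies. In `CO[C:1](C)=[C:4]=O`, C1 carries a methoxy group and a methyl group, and it is double-bonded to C4, the carbonyl carbon of that ketene. In `CCC=[C:7]=[O:3]`, C7 is the carbonyl carbon and bears O3, and the carbon double-bonded to C7 carries an ethyl group. What has to change? C1-C7 forms, C4-O3 forms, C1-C4 drops to a single bond and C7-O3 drops to a single bond. The drawn product `CC/C=C1/OC(=O)[C@]1(C)OC` has a four-membered ring.

The step drawn here, read from left to right, is a [2+2] cycloaddition of two ketenes to a 4-alkylidene beta-lactone (the diketene type).

What would you guess from the structures alone? The forecaster reasoned that the methoxy and methyl groups would help C1-C7 to form. It thought that the substituted C1 would also raise the barrier. The ethyl chain should make C7 somewhat less electrophilic. The forecaster judged the help and the hindrance against each other to reach its barrier. The step was expected to release energy, but the forecaster thought that the new ring and the loaded C1 would hold back the gain.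

Now for the numbers. From here on, energies are given in electronic energy at ωB97M-V/def2-TZVP//B3LYP-D3(BJ)/def2-SVP in the gas phase, unless something else is named, and a barrier is counted from the separated molecules. For the climb to the saddle point, the calculation has a 16.7 kcal/mol barrier in electronic energy above the separated molecules at ωB97M-V/def2-TZVP//B3LYP-D3(BJ)/def2-SVP in the gas phase. The blind forecast of 27.0 kcal/mol for the barrier in electronic energy above the separated molecules at ωB97M-V/def2-TZVP//B3LYP-D3(BJ)/def2-SVP in the gas phase came out 10.3 kcal/mol too high. The whole step comes to a reaction energy of -42.3 kcal/mol in electronic energy between the separate, relaxed molecules of the two sides at ωB97M-V/def2-TZVP//B3LYP-D3(BJ)/def2-SVP in the gas phase. The blind forecast of -17.0 kcal/mol for the reaction energy in electronic energy between the separate, relaxed molecules of the two sides at ωB97M-V/def2-TZVP//B3LYP-D3(BJ)/def2-SVP in the gas phase came out 25.3 kcal/mol too high.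

Is that the only barrier you can quote? Walk through the kinds of energy. Next comes an 18.0 kcal/mol barrier in electronic energy with zero-point energy above the separated molecules at ωB97M-V/def2-TZVP//B3LYP-D3(BJ)/def2-SVP in the gas phase. The following rung is a 17.2 kcal/mol barrier in enthalpy above the separated molecules at ωB97M-V/def2-TZVP//B3LYP-D3(BJ)/def2-SVP in the gas phase. Then you reach a 31.6 kcal/mol barrier in free energy (harmonic, 1 atm) above the separated molecules at ωB97M-V/def2-TZVP//B3LYP-D3(BJ)/def2-SVP in the gas phase. Give the soft vibrations their own treatment and you arrive at a 31.8 kcal/mol barrier in free energy (low modes after Grimme, 1 atm) above the separated molecules at ωB97M-V/def2-TZVP//B3LYP-D3(BJ)/def2-SVP in the gas phase.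

What about the standard state? A standard state is the fixed reference to which a free energy refers each species, and for dissolved molecules that reference is a set molar concentration. Two barriers belong to that setting: a 29.7 kcal/mol barrier in free energy (harmonic, 1 M) above the separated molecules at ωB97M-V/def2-TZVP//B3LYP-D3(BJ)/def2-SVP in the gas phase and a 29.9 kcal/mol barrier in free energy (low modes after Grimme, 1 M) above the separated molecules at ωB97M-V/def2-TZVP//B3LYP-D3(BJ)/def2-SVP in the gas phase.

And where does the count begin? So far every barrier has started from the same point. Take the other starting point and the calculation has a 20.9 kcal/mol barrier in electronic energy above the complex of the two partners at ωB97M-V/def2-TZVP//B3LYP-D3(BJ)/def2-SVP in the gas phase. The matching figure with the soft vibrations treated apart is a 23.4 kcal/mol barrier in free energy (low modes after Grimme, 1 atm) above the complex of the two partners at ωB97M-V/def2-TZVP//B3LYP-D3(BJ)/def2-SVP in the gas phase.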